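`C/[C:4](=[CH:8]\COC[CH:7]=[CH2:6])[CH:5]=[CH2:1]`

On seeing the structures, the forecaster thought of the short tether between C8 and C7. The step is drawn as `C/[C:4](=[CH:8]\COC[CH:7]=[CH2:6])[CH:5]=[CH2:1]>>C[C:4]1=[CH:5][CH2:1][CH2:6][C@H:7]2COC[C@@H:8]21`. As drawn, from left to right, this step is an intramolecular Diels-Alder reaction. In the reactant `[CH2:6]=[CH:7]COC/[CH:8]=[C:4](\C)[CH:5]=[CH2:1]`, a double bond joins C8 to C4 and another joins C5 to C1, with a single bond between C4 and C5 and a methyl group on C4. A third double bond joins C7 to C6, and two methylene carbons with an oxygen between them link C7 back to C8. C8-C7 and C1-C6 form. C4-C5 gains double-bond character, and C8-C4, C5-C1 and C7-C6 each drop to a single bond. The product `C[C:4]1=[CH:5][CH2:1][CH2:6][C@H:7]2COC[C@H:8]12` has a six-membered carbon ring fused to a five-membered ring that holds the oxygen. The atoms C1, C5, C4, C8, C7 and C6 make up the new carbon ring, and the ring with the oxygen shares C7 and C8 with it. The transition state on this path is trans.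

The forecaster reasoned that the tether would hold C8 and C7 close together as the rings began to close. It reasoned that C8-C7 would be the shorter forming bond at the saddle point, and that C1-C6 would have to span a larger gap. The forecaster judged that neither reacting partner carried an activating substituent. The ether oxygen was thought to be insulated from both by methylene groups. The barrier should then be that of an essentially unactivated reaction. The intramolecular setting should lower it somewhat, and the forming five-membered ring and the eclipsing for the trans arrangement should raise it. The methyl group on C4 should give only a small electronic push. The forecaster concluded that the transition state would lie neither early nor late but roughly midway.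

Geometry comes next, with the saddle point as the place to look. The optimised structure has a single imaginary frequency of 456i cm-1. For the tethered pair of carbons, the saddle point has C8-C7 measuring 2.19 Å at the transition state. The forecast of 2.15 Å for C8-C7 was 0.04 Å too short, which counts as a hit. Across the untethered ends lies C1-C6 measuring 2.33 Å. The forecast of 2.40 Å for C1-C6 was 0.07 Å too long, which counts as a hit. C1-C6 at the transition state, 2.33 Å, is longer than C8-C7, 2.19 Å. The closed rings at the product end of the path have C8-C7 measuring 1.53 Å at the product end of the path and C1-C6 measuring 1.54 Å. The motion across the saddle point is shared between the two new bonds: of the stretching of the two forming bonds in the imaginary mode, C8-C7 makes up 43%.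

The electronic side of the same structure is the next question. The bond orders are of Wiberg's kind, in the IAO basis and the charges are IAO charges, at B3LYP-D3(BJ)/def2-SVP. The saddle point shows C8-C7 with a bond order of 0.34 at the transition state and C1-C6 with a bond order of 0.34. The three bonds drawn double in the reactant appear as C8-C4 with a bond order of 1.46, C5-C1 with a bond order of 1.55 and C7-C6 with a bond order of 1.54. Between C4 and C5 stands C4-C5 with a bond order of 1.33. The reacting ends carry charges as well. The calculation places -0.17 e on C8 at the reactant end of the path and -0.13 e on C8 at the transition state. At the other diene end it places -0.29 e on C1 at the reactant end of the path and -0.26 e on C1 at the transition state. Progress along the bond orders can now be read directly. C8-C7 has made 34% of its change in bond order, and C1-C6 has made 33% of its change in bond order. On average the two forming bonds stand at 34% of their change in bond order. At the transition state, C8-C7 and C1-C6 are about equally far along, and the step has a synchronicity of 0.99 at the transition state. Along the path the bonds change in one stage. The blind forecast that the transition state would be central does not hold: the transition state is early.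

What remains is the energy of the step. Unless something else is named, an energy here is a free energy (harmonic, 1 atm) at ωB97M-V/def2-TZVP on geometries from B3LYP-D3(BJ)/def2-SVP in the gas phase and a barrier is counted from the reactant at its lowest located minimum. From the open chain to the fused rings, the calculation gives a reaction energy of -30.7 kcal/mol at ωB97M-V/def2-TZVP//B3LYP-D3(BJ)/def2-SVP in the gas phase, in free energy (harmonic, 1 atm), between the reactant and the product, each at its lowest located minimum. The barrier, counted from the reactant at its lowest located minimum, moves by 0.3 kcal/mol on the way from the gas phase into the SMD (solvation model based on density) continuum model of acetonitrile, at B3LYP-D3(BJ)/def2-SVP, in electronic energy: the two values count as about the same. The barrier, counted from the reactant at its lowest located minimum, moves by 0.2 kcal/mol on the way from the gas phase into the SMD (solvation model based on density) continuum model of toluene, at B3LYP-D3(BJ)/def2-SVP, in electronic energy: the two values count as about the same. The last question is the height of the barrier across the functionals. Keeping the structures of the saddle point and of the minima on both sides as B3LYP-D3(BJ)/def2-SVP gave them, the barrier in free energy (harmonic, 1 atm) above the reactant at its lowest located minimum in the gas phase is 25.2 kcal/mol at B3LYP-D3(BJ)/def2-SVP, 29.6 kcal/mol at M06-2X/def2-TZVP, 22.7 kcal/mol at PBE0-D3(BJ)/def2-SVP, 31.0 kcal/mol at ωB97X-D/def2-TZVP and 29.9 kcal/mol at ωB97M-V/def2-TZVP. The blind forecast of 30.0 kcal/mol for the barrier in free energy (harmonic, 1 atm) above the reactant at its lowest located minimum at ωB97M-V/def2-TZVP//B3LYP-D3(BJ)/def2-SVP in the gas phase was 0.1 kcal/mol too high, which counts as a hit.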